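At the saddle point the reacting atoms form a ring of six atoms, and every bond that changes lies in it or touches it. The reactant `[H]/N=[CH:4]/[C:6](O)(C(O)(O)[CH:8]=[O:1])[OH:7]` carries the imine carbon C4 on C6, a carbon that also bears two hydroxyl groups, one of them O7-H7. Beyond the neighbouring diol carbon sits the aldehyde group, C8 with its oxygen O1. In the product `[H]/N=[CH:4]/[CH:8](C(O)(O)[C:6](O)=[O:7])[OH:1]` the imine carbon stands on C8. Two bonds break and two bonds form. C6-C4 breaks and C8-C4 forms, so the imine group passes from one end of the carbon chain to the other. O7-H7 breaks and O1-H7 forms, so the hydrogen makes the same journey between the two oxygen atoms. What remains is a matter of bond order. C6-O7 rises to a double bond, which turns C6 into the carbon of a carboxylic acid group, and C8-O1 drops to a single bond, which turns the aldehyde carbon into a carbinol carbon.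

The saddle point and the minima on both sides of it were optimised at B3LYP-D3(BJ)/def2-SVP in the gas phase; each further level is a single point on those structures. How high is the barrier of this shift, and by how much does the number differ from one level to another? For everything below, energies are given in electronic energy at B3LYP-D3(BJ)/def2-SVP in the gas phase, unless something else is named, and a barrier is counted from the minimum at the reactant end of the path.

The shifts come before the barriers. Set against B3LYP-D3(BJ)/def2-SVP, M06-2X/def2-TZVP//B3LYP-D3(BJ)/def2-SVP raises the barrier, counted from the minimum at the reactant end of the path, by 5.4 kcal/mol, both in electronic energy in the gas phase. Set against B3LYP-D3(BJ)/def2-SVP, ωB97M-V/def2-TZVP//B3LYP-D3(BJ)/def2-SVP raises the barrier, counted from the minimum at the reactant end of the path, by 5.5 kcal/mol, both in electronic energy in the gas phase.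

As for the barriers themselves, in the same order of levels, with the saddle point and the minima on both sides kept as optimised at B3LYP-D3(BJ)/def2-SVP, the barrier in electronic energy above the minimum at the reactant end of the path in the gas phase comes to 49.8 kcal/mol at B3LYP-D3(BJ)/def2-SVP, 55.2 kcal/mol at M06-2X/def2-TZVP and 55.3 kcal/mol at ωB97M-V/def2-TZVP.

The reaction energies remain. At the geometry's own level the calculation gives a reaction energy of -17.8 kcal/mol in electronic energy between the minima at the two ends of the path at B3LYP-D3(BJ)/def2-SVP in the gas phase. The next level yields a reaction energy of -17.8 kcal/mol in electronic energy between the minima at the two ends of the path at M06-2X/def2-TZVP//B3LYP-D3(BJ)/def2-SVP in the gas phase. The third level has a reaction energy of -17.5 kcal/mol in electronic energy between the minima at the two ends of the path at ωB97M-V/def2-TZVP//B3LYP-D3(BJ)/def2-SVP in the gas phase.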